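`C[C:8](C)=[CH:6]OC(F)(F)F.C1CC1[C:1](=[O:10])[O:2][OH:7]`

Two methyl groups sit on C8 and a trifluoromethoxy group sits on C6, beside one hydrogen, in the reaction as drawn: `C[C:8](C)=[CH:6]OC(F)(F)F.C1CC1[C:1](=[O:10])[O:2][OH:7]>>C[C:8]1(C)[C@H:6](OC(F)(F)F)[O:7]1.C1CC1[C:1]([OH:10])=[O:2]`. The step drawn here, read from left to right, is an epoxidation of an alkene by a peracid (the Prilezhaev reaction).

The alkene holds one carbon-carbon double bond, C8-C6, and the oxygen of its ether group links C6 to a carbon that bears three fluorines. That oxygen and that carbon carry no label, and no bond at either of them changes. The peracid is a cyclopropane ring, three carbons, with C1 as its one substituent. C1 is double-bonded to O10 and single-bonded to O2; O2 is bonded to O7, and O7 bears H7. The chain of O10, C1, O2, O7 and H7 holds every labelled atom of this molecule, and the cyclopropane ring stands outside the list of changing bonds, as do the methyl groups of the alkene. Both molecules are drawn neutral, with no formal charge on any atom.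

Eight bonds change in this one step: three form, two break and three change their order. O7 is the atom that passes from the peracid to the alkene. O7-O2 breaks, C8-O7 forms and C6-O7 forms, while C8-C6 drops to a single bond. H7 also changes its partner: O7-H7 breaks and H7-O10 forms, on the oxygen that was the carbonyl oxygen of the peracid. Within the acid group, C1-O10 drops to a single bond and O2-C1 rises to a double bond.

New on the alkene side is an epoxide, a three-membered ring of C8, C6 and O7, with C6 drawn as a defined stereocentre. The other product is cyclopropanecarboxylic acid, whose hydroxyl oxygen is O10.

In this class two molecules meet at the saddle point; level, geometries and harmonic frequencies: B3LYP-D3(BJ)/def2-SVP; ideal gases, 298.15 K, 1 atm each; barriers count from the separated molecules. A Gibbs free energy of activation adds to the electronic barrier the changes in zero-point energy, thermal enthalpy and, times minus the temperature, entropy. This reaction's barrier: 10.1 kcal/mol in electronic energy, 21.5 kcal/mol in free energy; the correction is +11.4 kcal/mol. Two molecules become one unit at the saddle point, so free motion turns into vibration: the entropy term alone comes to +11.7 kcal/mol. 177 reactions counted for the class: a median correction of +10.8 kcal/mol, four in five between +10.2 kcal/mol and +11.8 kcal/mol; here it lies inside that range. Adding 10.8 kcal/mol to the electronic barrier of each of these reactions gave the one in free energy to within 1.0 kcal/mol in at least four cases in five: the margin to keep. Here: 20.9 kcal/mol by the sum, 21.5 kcal/mol by the calculation: 0.6 kcal/mol apart, inside the margin.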